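`CC(=O)c1cc[c:2]([S@@+:1]([CH2-:5])[CH2:3][CH3:7])cc1>>CC(=O)c1cc[c:2]([S:1][CH3:5])cc1.[CH2:3]=[CH2:7]`

`COc1ccccc1[S@@+:1]([CH2-:5])[CH2:3][CH3:7]>>COc1ccccc1[S:1][CH3:5].[CH2:3]=[CH2:7]`

Read from left to right, both reactions drawn here are of one class: each is an alpha',beta elimination of a free sulfonium ylide over five centres, the ylide carbon taking the beta hydrogen, giving an alkene and a sulfide.

The single change between the two structures lies on the aromatic ring: the 4-acetylphenyl member carries an acetyl group where the 2-methoxyphenyl member carries a methoxy group, each at its own ring position. In each molecule S1 bears the positive formal charge and three substituents: the aryl ring, joined through ring carbon C2; an ethyl group, bonded to S1 through C3, with H7 on its terminal carbon C7; and the methylene carbon C5, which bears the negative formal charge. The same bonds change in both reactions. The H7-C5 bond forms, the H7-C7 bond breaks and the C3-S1 bond breaks, while C7-C3 rises to a double bond. In the 4-acetylphenyl member the acetyl group stands on the ring carbon opposite C2; in the 2-methoxyphenyl member the methoxy group stands on a ring carbon directly bonded to C2. Neither group stands on an atom that forms or breaks a bond. The products are ethene, made of C3 and C7, and an aryl methyl sulfide, in which C5 is the methyl carbon on S1 and the ring keeps its acetyl or methoxy group.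

The numbers compared are electronic energies in the gas phase; one set of geometries, from B3LYP-D3(BJ)/def2-SVP, serves both levels; the two barriers have the same kind of zero: the reactant at its lowest located minimum; at 1.0 kcal/mol or less a gap counts as too close to call. At B3LYP-D3(BJ)/def2-SVP the calculation gives 11.7 kcal/mol for the 4-acetylphenyl member and 12.5 kcal/mol for the 2-methoxyphenyl member, a gap of 0.8 kcal/mol: too close to call. At ωB97M-V/def2-TZVP the barrier is 20.2 kcal/mol for the 4-acetylphenyl member and 21.5 kcal/mol for the 2-methoxyphenyl member; the 4-acetylphenyl member's is the lower by 1.3 kcal/mol. Set against B3LYP-D3(BJ)/def2-SVP, ωB97M-V/def2-TZVP moves the 4-acetylphenyl member's barrier by +8.5 kcal/mol and the 2-methoxyphenyl member's by +9.0 kcal/mol; the gap, the 2-methoxyphenyl member's barrier less the 4-acetylphenyl member's, goes from +0.8 kcal/mol to +1.3 kcal/mol: a move of 0.5 kcal/mol. Over 51 counted pairs, made of 49 reactions of this class, a gap moves by 0.5 kcal/mol in the median where a barrier moves by 9.3 kcal/mol (sizes alone), and by 1.1 kcal/mol or less in eight pairs of ten; the order that is called at B3LYP-D3(BJ)/def2-SVP, in 17 pairs, stands at ωB97M-V/def2-TZVP in 13, is turned round in none and is too close to call in 4; this pair is one of those counted. With a further pair of the class in view, the gap at ωB97M-V/def2-TZVP is estimated as the gap at B3LYP-D3(BJ)/def2-SVP, plus or minus 1.1 kcal/mol in eight cases of ten; a barrier by itself moves by 9.3 kcal/mol in the median, at least twice as far as a gap (0.5 kcal/mol); none of these numbers says how accurate either level is. Worked on this pair: a move of 0.5 kcal/mol, within the allowance of 1.1 kcal/mol; at B3LYP-D3(BJ)/def2-SVP the two are too close to call; at ωB97M-V/def2-TZVP the 4-acetylphenyl member has the lower barrier.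

How often such an estimate holds was counted on some computed cases of the class; for further cases it may hold less often.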